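`CO[c:10]1[cH:8][cH:2][cH:6]c(=O)[o:5]1.CC(=O)[C:3]#[CH:1]`

The question is which number "the barrier" of the step below means, when one saddle point can be quoted in several ways.

The bonds to be made are C6-C3 and C10-C1, in `CO[c:10]1[cH:8][cH:2][cH:6]c(=O)[o:5]1.CC(=O)[C:3]#[CH:1]>>CO[C@:10]12[CH:8]=[CH:2][C@H:6](C(=O)[O:5]1)[C:3](C(C)=O)=[CH:1]2`. In the six-membered ring of `CO[c:10]1[cH:8][cH:2][cH:6]c(=O)[o:5]1`, C10 and C6 are the two ends of the carbon run C10, C8, C2, C6. C3 and C1 are the two ends of the triple bond of `[CH:1]#[C:3]C(C)=O`. C10 carries the methoxy group and O5, C3 carries the acetyl group, and C1 carries a hydrogen. C8-C10 drops to a single bond, C6-C2 drops to a single bond, and C2-C8 rises to a double bond. C3-C1 is triple on the left and double on the right. In `CO[C@:10]12[CH:8]=[CH:2][C@H:6](C(=O)[O:5]1)[C:3](C(C)=O)=[CH:1]2` the ring carbonyl carbon and O5 remain as a bridge between C6 and C10.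

The step drawn here, read from left to right, is a Diels-Alder reaction of a 2-pyrone with an alkyne.

How high is the saddle point? What becomes of that height as each term joins the bare electronic energy? From which starting point is it counted, and where does the step end?

The bare electronic energy is the place to begin. Barriers are counted from the separated molecules; unless something else is named they are given in electronic energy, in the gas phase, at ωB97M-V/def2-TZVP//B3LYP-D3(BJ)/def2-SVP. On that footing the step has a barrier above the separated molecules, in electronic energy at ωB97M-V/def2-TZVP//B3LYP-D3(BJ)/def2-SVP in the gas phase that comes to 19.8 kcal/mol.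

Zero-point energy is the vibrational energy that a molecule retains even in its ground state. With this term included, the step has a barrier above the separated molecules, in electronic energy with zero-point energy at ωB97M-V/def2-TZVP//B3LYP-D3(BJ)/def2-SVP in the gas phase that comes to 20.7 kcal/mol. Enthalpy is the next kind of energy, and here the step has a barrier above the separated molecules, in enthalpy at ωB97M-V/def2-TZVP//B3LYP-D3(BJ)/def2-SVP in the gas phase that comes to 20.1 kcal/mol. Free energy comes next, with a barrier above the separated molecules, in free energy (harmonic, 1 atm) at ωB97M-V/def2-TZVP//B3LYP-D3(BJ)/def2-SVP in the gas phase that comes to 34.1 kcal/mol. The treatment of the low modes is the next choice, and it gives a barrier above the separated molecules, in free energy (low modes after Grimme, 1 atm) at ωB97M-V/def2-TZVP//B3LYP-D3(BJ)/def2-SVP in the gas phase that comes to 34.7 kcal/mol. The standard state remains as the last choice. With the harmonic treatment the step has a barrier above the separated molecules, in free energy (harmonic, 1 M) at ωB97M-V/def2-TZVP//B3LYP-D3(BJ)/def2-SVP in the gas phase that comes to 32.2 kcal/mol. With the low modes treated as above, the step has a barrier above the separated molecules, in free energy (low modes after Grimme, 1 M) at ωB97M-V/def2-TZVP//B3LYP-D3(BJ)/def2-SVP in the gas phase that comes to 32.8 kcal/mol.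

Every barrier so far starts from the separated molecules. The two partners also form a complex, the minimum at the reactant end of the path, and that minimum is a starting point of its own. Counted from there, the step has a barrier above the complex of the two partners, in electronic energy at ωB97M-V/def2-TZVP//B3LYP-D3(BJ)/def2-SVP in the gas phase that comes to 25.7 kcal/mol. The same starting point in free energy gives a barrier above the complex of the two partners, in free energy (low modes after Grimme, 1 M) at ωB97M-V/def2-TZVP//B3LYP-D3(BJ)/def2-SVP in the gas phase that comes to 27.7 kcal/mol. How far apart do the two zeros lie? Counted from the complex of the two partners the barrier in electronic energy at B3LYP-D3(BJ)/def2-SVP in the gas phase is 7.9 kcal/mol higher than counted from the separated molecules. One caution: in a basis of this size each partner borrows the other's basis functions once the two are close, which lowers the complex and the transition state by a few kcal/mol against the separated molecules (basis-set superposition).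

Where does the step lead? The path shows a reaction energy between the minima at the two ends of the path, in electronic energy at B3LYP-D3(BJ)/def2-SVP in the gas phase that comes to -27.2 kcal/mol. The path also shows a reaction energy between the minima at the two ends of the path, in electronic energy at ωB97M-V/def2-TZVP//B3LYP-D3(BJ)/def2-SVP in the gas phase that comes to -32.5 kcal/mol.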